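The forecaster in this case had the drawn structures, the list of bonds that change, the level of theory, the medium and the question put to it. It had no energy, no length and no bond order from the calculation. The step as drawn is `C=[C:1]([CH:4]=[O:3])[CH2:7]N.[H][H]>>C=[CH:1][CH:4]([OH:3])[CH2:7]N`. Here partner A is `[H][H]`, which bears Ha and Hb, and partner B is `C=[C:1]([CH:4]=[O:3])[CH2:7]N`, which bears C1, O3, C4 and C7. In partner B, C1 carries a methylene end through a double bond, and it also carries the carbonyl carbon C4 and the aminomethyl carbon C7. In the product, C1 bears Hb, O3 bears Ha, and C7 stands on C4. Reading one side against the other, C1-Hb, O3-Ha and C4-C7 form, Ha-Hb and C7-C1 break, and C4-O3 drops to a single bond. Three bonds form and two break in this one step, and the carbon-carbon double bond at the methylene end stays in place.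

From these structures the forecaster reasoned that the two hydrogens would add across the conjugated framework while the aminomethyl group would shift from C1 to C4. It reasoned that splitting a strong and nonpolar bond between two hydrogens would already demand a lot. The forecaster argued that the migration would add to that demand, since C7 would have to bridge C1 and C4 during the rehybridization of the pi system. The forecaster expected the amino group on C7 to offer scant stabilization, in the mistaken belief that the nitrogen would stand outside conjugation with the reacting centres; C7 is itself a reacting centre and can draw on the nitrogen's lone pair as it migrates. The forecaster assumed that both costs would enter one barrier and fixed a figure for it from the structures alone. It expected C1-Hb to be advanced but still long at the transition state. It expected C7-C1 to be stretched, with C7 bridging the two carbons. The forecaster reasoned that a moderately exothermic but demanding process should have its transition state near the middle of the path.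

The energy is the natural place to begin. Barriers are counted from the separated molecules; unless something else is named they are given in electronic energy, in the gas phase, at ωB97M-V/def2-TZVP//B3LYP-D3(BJ)/def2-SVP. In the analysis by partners, the 1.8 kcal/mol of electronic energy to distort partner A, the 89.1 kcal/mol of electronic energy to distort partner B and the electronic interaction energy of -6.6 kcal/mol between them add up to the barrier of 84.3 kcal/mol in electronic energy above the separated molecules at B3LYP-D3(BJ)/def2-SVP in the gas phase. The calculation then arrives at a barrier in electronic energy above the separated molecules at ωB97M-V/def2-TZVP//B3LYP-D3(BJ)/def2-SVP in the gas phase that comes to 89.2 kcal/mol. The blind forecast of 85.0 kcal/mol for the barrier in electronic energy above the separated molecules at ωB97M-V/def2-TZVP//B3LYP-D3(BJ)/def2-SVP in the gas phase came out 4.2 kcal/mol too low.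

The geometry comes next, beginning with the bond that Hb makes to carbon. This bond ends with a C1-Hb distance of 1.10 Å at the product end of the path. The optimised structure has a C1-Hb distance of 2.01 Å at the transition state. The forecast of 1.55 Å for C1-Hb came out 0.46 Å too short.

The bond that C7 gives up is the other distance in question. The path begins with a C7-C1 distance of 1.52 Å at the reactant end of the path and reaches a C7-C1 distance of 2.37 Å at the transition state. The forecast of 2.05 Å for C7-C1 came out 0.32 Å too short.

Three more bonds belong to the same event, and the same structure locates them with an O3-Ha distance of 1.67 Å, a C4-C7 distance of 1.75 Å and an Ha-Hb distance of 0.83 Å. The hydrogen molecule itself starts with an Ha-Hb distance of 0.76 Å at the reactant end of the path.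

Distances alone leave open how far each bond has changed, and for that question the bond orders are of Wiberg's kind, in the IAO basis and the charges are IAO charges, at B3LYP-D3(BJ)/def2-SVP. The two carbon-carbon bonds appear with C4-C7 with a bond order of 0.62 at the transition state and C7-C1 with a bond order of 0.17. The bonds to hydrogen appear with C1-Hb with a bond order of 0.15, O3-Ha with a bond order of 0.17 and Ha-Hb with a bond order of 0.77. The carbonyl bond stands with C4-O3 with a bond order of 1.28.

The oxygen carries a charge of -0.39 e on O3 at the reactant end of the path and then a charge of -0.57 e on O3 at the transition state. The carbonyl carbon carries a charge of 0.25 e on C4 at the reactant end of the path and then a charge of 0.12 e on C4 at the transition state.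

Expressed as progress, C7-C1 has covered 84% of the way to its product bond order. Likewise C4-C7 has covered 63% of the way to its product bond order. For the bonds to hydrogen, C1-Hb has covered 15% of the way to its product bond order, and O3-Ha has covered 18% of the way to its product bond order. Along the path the bonds change in one stage, and along the path C7-C1 changes before C4-C7. The structure has a synchronicity of 0.59 at the transition state. Over all the bonds concerned, the several forming and breaking bonds have made 40% of their change in bond order on average at the transition state. The blind forecast that the transition state would be central holds: the transition state is central.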